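How high is the barrier to the single new bond in this step? We put the reaction on the board: `c1cc2[c:3]c(c3c4c(ccc(c42)c1)ccc3[N+](=O)[O-])OC[CH:1]=[CH2:7]>>c12c3[c:3]([C@H:1](CO3)[CH2:7])c3c4c1c(ccc2[N+](=O)[O-])ccc4ccc3`. What happens here is an attack of an aryl radical on an allyl group that closes a five-membered ring.

We read the left side together. C3 is the radical carbon of the polycyclic aryl frame. The ring carbon next to C3 bears an oxygen, and that oxygen carries the allyl group through a methylene, with C1 as the inner alkene carbon and C7 as the terminal one. A nitro group sits elsewhere on the frame. On the right side, C1 is bonded to C3, and the oxygen, the methylene and C1 belong to a new ring. C7 stands outside that ring as a methylene end, and it is the radical carbon of the product. So C1-C3 forms, no bond breaks as drawn, and C7-C1 falls to a single bond.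

What do we want to see at the saddle point? How far apart are C1 and C3 there, and how does the alkene bond look? We find C1-C3 at 2.34 Å at the saddle, beside C7-C1 measuring 1.34 Å in the transition structure. For scale, we look at the left side of the board, where the alkene has a C7-C1 length of 1.32 Å at the start of the path. The right side gives C1-C3 at 1.52 Å in the path's last minimum, along with C7-C1 of length 1.49 Å at the path's end.

Now we turn to the energy. Both energies and geometries are those of OrbMol v2, which is a neural network potential. Throughout, values are gas-phase free energy (low modes after Grimme, 1 atm and 298 K), measured from the minimum at the start of the path. How high is the climb to the transition state? The step has a barrier of 4.5 kcal/mol. And where does the step finish? For the step as a whole we have a reaction energy of -32.4 kcal/mol, from the first minimum to the last. A single starting conformer underlies the barrier. The potential stands in for ωB97M-V with def2-TZVPD.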